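`O=[N+]([O-])c1cccc(/[CH:5]=[CH:7]/[CH:3]=[CH:9]\[CH:2]=[CH2:1])c1`

Which bonds have to be made and broken between C1 and C5, and along the chain that links them? Read them off the reaction as drawn: `O=[N+]([O-])c1cccc(/[CH:5]=[CH:7]/[CH:3]=[CH:9]\[CH:2]=[CH2:1])c1>>O=[N+]([O-])c1cccc([C@@H:5]2[CH2:1][CH:2]=[CH:9][CH:3]=[CH:7]2)c1`. As drawn, from left to right, this step is a 6 pi electrocyclic ring closure.

What is the reactant? It is an open chain of six carbons, in the order C5, C7, C3, C9, C2, C1, with three double bonds in alternation: C5-C7, C9-C3 and C1-C2. C1 is the methylene end, with two hydrogens. C5 is the other end of the chain: it bears one hydrogen and a benzene ring, and that ring carries a nitro group meta to the chain. The inner atoms C7, C3, C9 and C2 bear one hydrogen each. The double bond C5-C7 is drawn trans and the central double bond C9-C3 is drawn cis, with C7 and C2 on the same side of it.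

Which bond is made? C1-C5 forms, and it is the one new connection in the skeleton. And which are broken? Look carefully here: every other pair of neighbours stays joined, and what goes is double-bond character. C1-C2 drops to a single bond, C9-C3 drops to a single bond, and C7-C5 drops to a single bond. What about the two single bonds of the chain? C2-C9 rises to a double bond, and C3-C7 rises to a double bond.

What do you get? A six-membered carbon ring, closed by the new bond, with its two double bonds joined through C9-C3. C1 is now a ring methylene, and C5 is a saturated ring carbon bearing its hydrogen and the nitro-substituted benzene ring, a stereocentre as drawn.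

On geometries from B3LYP-D3(BJ)/def2-SVP throughout: electronic energies in the gas phase, with barriers from the reactant at its lowest located minimum. +0.4 kcal/mol: by so much this step's barrier moves from B3LYP-D3(BJ)/def2-SVP, 28.2 kcal/mol, to B3LYP-D3(BJ)/def2-TZVP, 28.6 kcal/mol. In its class, 171 steps computed alike, the same change comes to +0.6 kcal/mol in the median and to between +0.1 kcal/mol and +1.0 kcal/mol in eight of ten: this step lies inside that span. What to allow for on a next step of this class computed alike: 0.5 kcal/mol around the barrier at B3LYP-D3(BJ)/def2-SVP with the class's median added, as in eight of ten or more of these steps. For this step the sum is 28.8 kcal/mol and the barrier at B3LYP-D3(BJ)/def2-TZVP 28.6 kcal/mol: 0.2 kcal/mol apart, within the allowance.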